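`N/[CH:3]=[N:4]/[CH:9](N)[CH:6]=O`

A ring of four atoms, C3, N4, C9 and C6, holds the reacting bonds at the saddle point of `N/[CH:3]=[N:4]/[CH:9](N)[CH:6]=O>>N[CH:3](/[N:4]=[CH:9]\N)[CH:6]=O`. The class of this step gathers steps that start from one molecule, drawn from two public data sets and recomputed at one level, in each of which, as here, a carbon-carbon bond forms, a carbon-carbon bond breaks, a carbon-nitrogen single bond becomes a double bond and a carbon-nitrogen double bond becomes a single bond. Of a structure only the changing bonds, and which of them have an atom in common, decide on membership; 10 non-hydrogen atoms is the largest member's size.

The reactant is an open chain. At one end, C3 carries an amino group and one hydrogen, and a double bond joins it to N4. N4 bears no hydrogen and has a single bond to C9. C9 is a saturated carbon with four different neighbours: a hydrogen, a second amino group, N4 and C6. C6 is the carbon of a formyl group, with one hydrogen and a double bond to oxygen, and its link to the chain is the bond to C9. In the reactant, C3 and C6 share no bond; N4 and C9 stand between them. Four bonds change in this step. C6-C3 forms and C9-C6 breaks, and these two bonds have C6 in common. C3-N4 drops to a single bond and C9-N4 rises to a double bond, and these two have N4 in common. In the product, the formyl group stands on C3, which now bears an amino group, a hydrogen, N4 and C6, while C9 now bears a hydrogen, an amino group and the new double bond to N4.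

In this class one molecule passes through the saddle point; level, geometries and harmonic frequencies: B3LYP-D3(BJ)/def2-SVP, gas phase; both barriers count from the minimum at the reactant end of the path. Zero-point energy is what a molecule's vibrations keep at absolute zero; a barrier takes in its change from starting point to saddle point. This step's barrier goes from 72.6 kcal/mol in electronic energy to 70.6 kcal/mol with zero-point energy: by -2.0 kcal/mol. Counted over 139 of the class's steps, the correction has a median of -2.6 kcal/mol; the middle four fifths reach from -3.7 kcal/mol to -1.7 kcal/mol; the step told here lies inside that range. The rule to carry over: electronic barrier less 2.6 kcal/mol gives the barrier with zero-point energy, within 1.1 kcal/mol for at least four in five counted steps. Here: 72.6 kcal/mol less 2.6 kcal/mol leaves 70.0 kcal/mol, against 70.6 kcal/mol computed: 0.6 kcal/mol apart, inside the margin.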